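Look at the reactant `[CH2:5]=[N:1][NH:7][C:6](C)(N)[CH2:2]C` and see what sits around the reacting atoms. C6 is a saturated carbon that carries a methyl group, an amino group, the nitrogen N7 and the carbon C2. C2 belongs to an ethyl group and bears the hydrogen H2. N7 is joined to N1, and N1 is doubly bonded to the terminal methylene carbon C5. With labels the step reads `C[CH2:2][C:6](C)(N)[NH:7][N:1]=[CH2:5]>>[H]/[N:7]=[N:1]/[CH3:5].C/[CH:2]=[C:6](\C)N`.

Which bonds must change? C5-H2 forms. H2-C2 breaks, and so does N7-C6. As drawn, C6-C2 rises to a double bond, N1-N7 rises to a double bond, and C5-N1 drops to a single bond. Count the atoms involved: C2, H2, C5, N1, N7 and C6 make up a ring of six atoms at the transition state. The fragments that leave are `[H]/N=N/C` and `C/C=C(\C)N`.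

What would you expect from the structures alone? The forecaster reasoned that the lone pair of the amino group on C6 should weaken the link to N7. It thought that moving the hydrogen from one carbon to another should be the costliest part of the event. It expected a barrier somewhat below that of a plain hydrocarbon case of this kind. The forecaster argued that the hydrogen passes across in one motion, so that its old bond and its new bond should change together. It expected a central transition state, since the bond changes should compensate one another around the ring. It also expected a single stage with no hidden intermediate.

Now walk along the path. Two conventions come before any number: barriers are counted from the minimum at the reactant end of the path; unless something else is named they are given in electronic energy, in the gas phase, at B3LYP-D3(BJ)/def2-SVP, and bond orders are Wiberg bond orders in the IAO basis and charges are IAO charges.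

Stop in the middle of the stretch and look at the hydrogen and at the link between C6 and its nitrogen: 51% into the stretch of the path in which the bonds change, the electronic energy at B3LYP-D3(BJ)/def2-SVP in the gas phase stands at 39.3 kcal/mol above the minimum at the reactant end of the path; C5-H2 is 1.75 Å long (bond order 0.13), H2-C2 is 1.12 Å long (0.78), N7-C6 is 2.26 Å long (0.40). Keep your eye on H2 and its two carbon neighbours as you move on.

Where does the top lie? In the calculation, the transition state lies at 68% of the stretch of the path in which the bonds change. The climb to it comes out as a 44.6 kcal/mol barrier in electronic energy above the minimum at the reactant end of the path at B3LYP-D3(BJ)/def2-SVP in the gas phase. On the same geometries the second method gives a 50.0 kcal/mol barrier in electronic energy above the minimum at the reactant end of the path at ωB97M-V/def2-TZVP//B3LYP-D3(BJ)/def2-SVP in the gas phase. On the height, the blind forecast of 33.0 kcal/mol for the barrier in electronic energy above the minimum at the reactant end of the path at B3LYP-D3(BJ)/def2-SVP in the gas phase came out 11.6 kcal/mol too low.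

Step just past the top and ask again where H2 stands between C2 and C5: 74% into the stretch of the path in which the bonds change, the electronic energy at B3LYP-D3(BJ)/def2-SVP in the gas phase stands at 40.6 kcal/mol above the minimum at the reactant end of the path; C5-H2 is 1.23 Å long (bond order 0.66), H2-C2 is 1.56 Å long (0.24), N7-C6 is 2.40 Å long (0.14).

Do the bonds change one after the other? For the carbon-nitrogen bond and the old bond to hydrogen, along the path N7-C6 changes before H2-C2. For the new bond to hydrogen, along the path C5-H2 lags behind N7-C6. That leaves the two bonds of H2 itself, and here the blind forecast that the two bonds would change together along the path is left without a verdict here.

How does the saddle point sit between the two ends? The forecast that the transition state would be central holds: judged by how far the bond changes have come, the transition state is central. Regarding the number of stages, the forecast that the path would run in one stage holds: the path has a single stage.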